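As drawn, the reactant `[CH3:7][N:1]=[C:5]=[N:4][C:6](=O)[C:3]#N` is a chain. The methyl carbon C7 sits on the terminal nitrogen N1. N1 is doubly bonded to C5, and C5 is doubly bonded to N4. N4 carries the acyl carbon C6, which bears an oxygen and the cyano carbon C3. In the product `[CH3:7]/[C:5]([N:4]=[C:6]=O)=[N:1]/[C:3]#N` the two end groups have changed places on the skeleton. The methyl group now stands on C5, the cyano group stands on N1, and C6 is part of an isocyanate group on N4. Read from the drawings, C7-C5 forms and N1-C3 forms, while C7-N1 breaks and C6-C3 breaks. The whole step, with labels, is `N#[C:3][C:6](=O)[N:4]=[C:5]=[N:1][CH3:7]>>N#[C:3]/[N:1]=[C:5](\[N:4]=[C:6]=O)[CH3:7]`.

From the structures alone a forecaster expected the two migrations to run out of step. The forecaster reasoned that the cyano group should be the mobile partner, since its carbon end could bridge C6 and N1. It reasoned that C6 would give the group up readily, because the carbonyl group and the lone pair on N4 should support the growing isocyanate character. The methyl carbon was thought to have neither a lone pair nor a pi system to bridge with, so its shift should come second. The forecaster therefore expected C6-C3 to stretch before C7-C5 began to close, with the methyl shift expected as a second phase beyond the barrier. With the top of the path assumed to belong to the cyano transfer, the saddle point was expected near the middle of the path. The forecaster judged that cleaving a carbon-carbon bond alongside a methyl migration should be costly, and it guessed a barrier on that ground.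

Two conventions are needed for what comes next. For the bonding, charges are IAO charges and bond orders are Wiberg bond orders in the IAO basis. For the energies, unless something else is named, an energy here is an electronic energy at B3LYP-D3(BJ)/def2-SVP in the gas phase, and a barrier is counted from the minimum at the reactant end of the path.

The place to look at the start of the stretch is the methyl carbon and its distances to N1 and C5, set beside the cyano carbon between C6 and N1: at 1% of the stretch of the path in which the bonds change the electronic energy at B3LYP-D3(BJ)/def2-SVP in the gas phase is 30.6 kcal/mol above the minimum at the reactant end of the path, with C7-C5 at 2.09 Å (bond order 0.08), N1-C3 at 3.15 Å (0.00), C7-N1 at 1.51 Å (0.88), C6-C3 at 1.49 Å (0.96).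

The same four contacts are worth reading again further along, near the middle of the stretch, where at 51% of that stretch the energy is 69.0 kcal/mol, with C7-C5 at 1.60 Å (bond order 0.74), N1-C3 at 2.41 Å (0.09), C7-N1 at 2.06 Å (0.28), C6-C3 at 1.52 Å (0.93).

How do the two bonds to the methyl carbon relate to each other? Along the path C7-N1 and C7-C5 change together. Each of them has its own marker on the path: C7-N1 reaches half of its change at 33% of the stretch of the path in which the bonds change, and C7-C5 reaches half of its change at 35% of that stretch. For the cyano group the corresponding markers are these: N1-C3 reaches half of its change at 77% of that stretch, and C6-C3 reaches half of its change at 84% of that stretch. On the sequence of the two migrations, the blind forecast that C6-C3 would change before C7-C5 along the path does not hold: along the path C6-C3 lags behind C7-C5. The shape of the path is a separate matter: the forecast that the path would run in two stages does not hold: along the path the bonds change in one stage.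

Where does the saddle point stand among these markers? In the calculation the transition state lies at 60% of the stretch of the path in which the bonds change. The blind forecast that the transition state would be central holds: judged by how far the bond changes have come, the transition state is central. At that geometry the methyl and cyano transfers can be compared directly: at the transition state, C7-N1 is further along than C6-C3, and at the transition state, N1-C3 is less advanced than C7-C5.

What remains is the height of the path. The optimised saddle point corresponds to a 70.0 kcal/mol barrier in electronic energy above the minimum at the reactant end of the path at B3LYP-D3(BJ)/def2-SVP in the gas phase. A single-point energy on the same geometries yields a 65.2 kcal/mol barrier in electronic energy above the minimum at the reactant end of the path at ωB97M-V/def2-TZVP//B3LYP-D3(BJ)/def2-SVP in the gas phase. As to the height, the blind forecast of 45.0 kcal/mol for the barrier in electronic energy above the minimum at the reactant end of the path at B3LYP-D3(BJ)/def2-SVP in the gas phase came out 25.0 kcal/mol too low.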